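Take the drawing, `C[N+:8](=[CH2:9])[N-:1]C(=O)C(F)(F)F.CN(C)[CH:5]=[CH2:2]>>CN(C)[C@H:5]1[CH2:9][N:8](C)[N:1](C(=O)C(F)(F)F)[CH2:2]1`, and read off what sits on the reacting atoms: a trifluoroacetyl group on N1, a methyl group on N8, a dimethylamino group on C5, and nothing but hydrogens on C9 and C2.

The step drawn here, read from left to right, is a 1,3-dipolar cycloaddition of an azomethine imine to an alkene.

What are the two molecules on the left? The azomethine imine `[CH2:9]=[N+:8](C)[N-:1]C(=O)C(F)(F)F` has a chain of three atoms, C9, N8 and N1, with a double bond between C9 and N8. The formal positive charge stands on N8 and the formal negative charge on N1. The alkene `[CH2:2]=[CH:5]N(C)C` has its double bond between C5 and C2; C2 is its methylene end, and C5 holds one hydrogen.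

And on the right? You find a single molecule, `CN(C)[C@H:5]1[CH2:9][N:8](C)[N:1](C(=O)C(F)(F)F)[CH2:2]1`, which carries no formal charges and contains a ring of five atoms. Go round that ring once: C5, C9, N8, N1, C2, and back to C5.

Which bonds are new? Two bonds form, C9-C5 and N1-C2, each joining one end of the three-atom chain to one carbon of the alkene. Which bonds are gone? No bond breaks outright, but two double bonds of the left side disappear. C9-N8 drops to a single bond, and C5-C2 drops to a single bond. What becomes of C5? It is the stereocentre of the product, drawn with one configuration.

Each reaction energy is taken between the separate, relaxed molecules of the two sides; the geometries come from B3LYP-D3(BJ)/def2-SVP and stay the same at both levels; the comparison is of electronic energies in the gas phase.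

This step's reaction energy reads -37.9 kcal/mol at M06-2X/def2-TZVP and -40.8 kcal/mol at ωB97M-V/def2-TZVP; the shift is -2.9 kcal/mol.

Over 238 counted steps of this class, shifts run from -3.4 kcal/mol to -2.3 kcal/mol in eight cases of ten, with a median of -2.9 kcal/mol; among those counted, this step lies inside that span.

On a further step of the class, take 2.9 kcal/mol off its reaction energy at M06-2X/def2-TZVP to estimate the one at ωB97M-V/def2-TZVP, allowing 0.6 kcal/mol (how far the span above reaches from its median); that margin is on the change of level alone.

Worked on this step, -37.9 kcal/mol less 2.9 kcal/mol makes -40.8 kcal/mol: the value at ωB97M-V/def2-TZVP, to the tenth.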